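`COC(=O)[C:9]#[N+:2][S-:6].CC(C)(C)[C:1]#[CH:3]`

Two bonds have to be made, C9-C3 and S6-C1, and no bond has to be broken outright: the atoms of C9-N2 and of C3-C1 stay joined, each pair going from a triple bond in the reactants to a bond of a ring in the product. The labelled reaction is `COC(=O)[C:9]#[N+:2][S-:6].CC(C)(C)[C:1]#[CH:3]>>COC(=O)[c:9]1[n:2][s:6][c:1](C(C)(C)C)[cH:3]1`. One reactant, `COC(=O)[C:9]#[N+:2][S-:6]`, is a nitrile sulfide, a chain of the three atoms C9, N2 and S6. N2 bears a formal positive charge and S6 a formal negative charge. S6 is the end of the chain and carries no substituent, whereas C9 at the other end carries the methyl ester group, attached through its carbonyl carbon. The other reactant, `CC(C)(C)[C:1]#[CH:3]`, is a terminal alkyne. Its carbon C3 bears a hydrogen, and its carbon C1 bears the tert-butyl group, attached through the quaternary carbon of that group. The product, `COC(=O)[c:9]1[n:2][s:6][c:1](C(C)(C)C)[cH:3]1`, is an isothiazole and holds every atom of both reactants. Its five-membered ring runs through C9, N2, S6, C1 and C3 and back to C9. N2 and S6, bonded in the reactant, are neighbours in the ring. The methyl ester group stays on C9, which now stands between N2 and C3. The tert-butyl group stays on C1, which now stands between S6 and C3. The hydrogen stays on C3, the ring carbon between the two substituted carbons. For this reaction's class there is a card, counted over 41 reactions that we computed ourselves; as drawn, each is a 1,3-dipolar cycloaddition of a nitrile sulfide to an alkyne, and each has a path that joins its two ends; all of them are computed here along the path that bonds the substituted carbon of the alkyne to the sulfur end of the dipole, and pair a nitrile sulfide with a terminal alkyne; the card was counted without this reaction, of which the same holds. A barrier counts from the separated molecules; all energies are electronic, at ωB97M-V/def2-TZVP//B3LYP-D3(BJ)/def2-SVP in the gas phase. Eight of ten barriers of the card lie between 5.6 kcal/mol and 11.5 kcal/mol; the median, 8.4 kcal/mol, is the estimate for this reaction. The card's test on itself: each member is left out in turn and given the median of the others; the mean absolute error is 1.9 kcal/mol, and 44% of the estimates lie within two kcal/mol. This reaction's barrier from the calculation itself is 8.4 kcal/mol. Against the card's middle eight tenths this barrier lies inside the span. The estimate came out exactly right, to the tenth; the card's mean error is 1.9 kcal/mol. At the saddle point, C9-C3 measures 2.16 Å to 2.36 Å in eight of ten of the card's reactions; the estimate, their median, is 2.24 Å, the calculated length 2.21 Å, 0.03 Å apart; S6-C1 measures 2.71 Å to 3.32 Å in eight of ten of the card's reactions; the estimate, their median, is 2.85 Å, the calculated length 3.11 Å, 0.26 Å apart. S6-C1 is the longer of the two forming bonds in the card's estimate and in the calculation alike. By how far its bonds have changed, this is an early transition state.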